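`CS[C:9](=[S:5])[O:6][C:3](C)(Cc1ccco1)[CH3:8]>>CS[C:9]([SH:5])=[O:6].C[C:3](Cc1ccco1)=[CH2:8]`

`CS[C:9](=[S:5])[O:6][C:3](C)(CCOC(C)=O)[CH3:8]>>CS[C:9]([SH:5])=[O:6].CC(=O)OCC[C:3](C)=[CH2:8]`

The two reactions drawn here belong to one class: read from left to right, each is a Chugaev elimination.

The 2-furyl member and the acetoxymethyl member differ in one group. The 2-furyl group is a five-membered ring with one oxygen, attached through the carbon next to that oxygen; the acetoxymethyl group is a methylene carrying an acetate ester through its oxygen. The rest of each starting material is a methyl xanthate of a tertiary alcohol. C9 carries a methylthio group, the thione sulfur S5 and the oxygen O6, and O6 is bound to the tertiary carbon C3. C3 also bears two methyl groups and a methylene. One of those methyls is C8, which supplies the hydrogen H8.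

In both reactions H8-S5 forms, while H8-C8 and C3-O6 break. C8-C3 rises to a double bond, O6-C9 rises to a double bond, and C9-S5 drops to a single bond. The reacting atoms H8, S5, C9, O6, C3 and C8 form a ring of six atoms. The changed group stands on none of them: it is bound to the methylene on C3.

Each reaction gives two products. One is common to both: C9 holds the methylthio group, the thiol sulfur S5 with the former H8, and the carbonyl oxygen O6. The other is an alkene with its double bond between C3 and C8, and it keeps the changed group.

The barriers are given in electronic energy, all of them at B3LYP-D3(BJ)/def2-SVP; no lower barrier is named where the two lie within 1.0 kcal/mol; no structure is optimised anew in the solvent model: the geometries are the gas-phase ones; for either member a barrier is the height above the reactant at its lowest located minimum. In the gas phase, the 2-furyl member has a barrier of 29.5 kcal/mol and the acetoxymethyl member one of 25.8 kcal/mol, a gap of 3.7 kcal/mol with the acetoxymethyl member as the lower. For the 2-furyl member the barrier in a conductor-like polarizable continuum model of acetonitrile is 24.8 kcal/mol, for the acetoxymethyl member it is 22.9 kcal/mol: the acetoxymethyl member has the lower barrier, by 1.9 kcal/mol. The barriers move by -4.7 kcal/mol for the 2-furyl member and by -2.9 kcal/mol for the acetoxymethyl member between the gas phase and the conductor-like model of acetonitrile; the gap, the acetoxymethyl member's barrier less the 2-furyl member's, goes from -3.7 kcal/mol to -1.9 kcal/mol: a move of 1.8 kcal/mol. Across 117 counted pairs of 137 reactions in this class, by size, the median move is 1.6 kcal/mol for a barrier and 0.6 kcal/mol for a gap, and eight gaps of ten move by 1.4 kcal/mol or less; 85 of the pairs have a gap that is called in the gas phase: in the conductor-like model of acetonitrile the order is kept in 73 of these, turned round in none and too close to call in 12; the count takes in this pair too. If a further pair of this class is in question, the gap in the gas phase carries over to the conductor-like model of acetonitrile as it is, within 1.4 kcal/mol in eight cases of ten; the barriers themselves move at least twice as far: 1.6 kcal/mol in the median against 0.6 kcal/mol; none of these numbers says how accurate the continuum model is. This pair's own move of the gap, 1.8 kcal/mol, lies beyond the 1.4 kcal/mol that covers eight cases of ten; and the order stands: the lower barrier is the acetoxymethyl member's in the gas phase and in the conductor-like model of acetonitrile.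

How often such an estimate holds was counted on some computed cases of the class; for further cases it may hold less often.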